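`[Pd+:3](<-[P:2](C)(C(C)(C)C)C(C)(C)C)(<-[OH:6][B-:5](O)([c:4]1cccs1)O)[c:1]1c(-c2ccccc2)n(O)c2cc(C#N)c(cc12)C#N`

The bond that forms and the bond that breaks both involve C4, the ring carbon of the thienyl group, and the whole answer turns on them in this step: `[Pd+:3](<-[P:2](C)(C(C)(C)C)C(C)(C)C)(<-[OH:6][B-:5](O)([c:4]1cccs1)O)[c:1]1c(-c2ccccc2)n(O)c2cc(C#N)c(cc12)C#N>>[Pd:3]([c:4]1sccc1)(<-[P:2](C(C)(C)C)(C)C(C)(C)C)([c:1]1c(-c2ccccc2)n(O)c2cc(c(C#N)cc21)C#N)<-[OH:6][B:5](O)O`

One bond is made, Pd3-C4, and one is lost, C4-B5. What happens here is a transmetalation from boron to palladium. At the outset Pd3 carries P2, C1 and O6. P2 belongs to di-tert-butylmethylphosphine. C1 lies in an indole ring that bears a phenyl group on the neighbouring carbon, a hydroxy group on nitrogen and cyano groups on its benzene ring. B5 carries O6, further hydroxy groups and the thienyl ring, attached through C4, the carbon next to sulfur. At the finish Pd3 holds C4, P2, C1 and O6, and B5 keeps its oxygens alone. The source is the neural network potential OrbMol v2.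

Working from the drawing alone, the forecaster took Pd3 as a cationic, T-shaped centre whose site opposite P2 was empty or only weakly filled, letting the electrophilic metal reach the electron-rich ipso carbon C4 without losing a ligand. The forecaster judged the thienyl group on anionic B5 a very good migrating group, its pi cloud starting to donate to palladium before C4-B5 had stretched much. The forecaster then weighed the strained ring through Pd3, O6, B5 and C4 and the crowding tert-butyl groups against the relief offered by the methyl on P2, and settled on a modest barrier. The forecaster pictured the saddle point as early to central, with C4-B5 only partly stretched and Pd3-C4 still long, a contact kept loose by P2 across the metal. The forecaster called the reaction clearly downhill, reasoning that the separated charges on palladium and boron collapse into a neutral complex as a strong metal-carbon bond forms. Against this the forecaster set the weak donation of neutral boric acid opposite C1, a loss that trims the net gain.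

The calculation now answers each of these points in turn. The measure is electronic energy in the gas phase, the zero the start, where nothing else is named. The path crosses a saddle point 8.4 kcal/mol above the start in electronic energy. Only one starting conformer was followed. The guess for the barrier, 10.0 kcal/mol, lay 1.6 kcal/mol too high. The same crossing costs 7.6 kcal/mol in free energy of activation (Grimme, 298 K). Counted from the start, the final form is 5.8 kcal/mol lower in electronic energy. For end minus start the guess was -17.0 kcal/mol, 11.2 kcal/mol too low. Counted in free energy, end minus start is -6.5 kcal/mol. The final form faces a barrier of 14.2 kcal/mol in electronic energy for the way back.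

Turning to the geometry, at the top the four atoms on Pd3 pair off, C4 across from P2 and O6 across from C1. At the top Pd3-C4 comes to 2.11 Å; it is 2.34 Å at the outset and 2.04 Å at the finish. The guess for the forming bond, 2.28 Å, lay 0.17 Å too long. C4-B5 is 1.65 Å at the outset and 2.05 Å at the top. The forecast of 1.82 Å for the breaking bond was 0.23 Å too short. The total of the angles between the oxygens at B5 reads 346° at the top, against 330° at the outset and 360° at the finish. The other bonds to Pd3 complete the picture. Pd3-P2 moves from 2.28 Å through 2.33 Å at the top to 2.41 Å. At the outset Pd3-C1 is 1.98 Å, at the top 1.98 Å, at the finish 1.97 Å. At the outset Pd3-O6 is 2.12 Å, at the top 2.16 Å.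

How the boronate binds, and what follows this step, was not computed. All these energies and distances come from the same calculated path. The potential was fitted to ωB97M-V/def2-TZVPD.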